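The reaction as drawn is `N#CC[N:9]=[N+:2]=[N-:3].COC[CH:4]=[C:8](C)C>>COC[C@H:4]1[N:9](CC#N)[N:2]=[N:3][C:8]1(C)C`. The azide `N#CC[N:9]=[N+:2]=[N-:3]` carries a cyanomethyl group on N9, and N3 is its terminal nitrogen, with N2 between them. In the alkene `COC[CH:4]=[C:8](C)C`, C8 carries two methyl groups, while C4 carries one hydrogen and the methoxymethyl group. Two bonds form, N9-C4 and N3-C8, and the C4-C8 and N9-N2 double bonds drop to single bonds. The product `COC[C@H]1N(CC#N)N=NC1(C)C` is a five-membered ring.

The second member pairs the same azide with `C[C:8](C)=[CH:4]C1CCC1`, and its product is `C[C:8]1(C)[N:3]=[N:2][N:9](CC#N)[C@H:4]1C1CCC1`. The one change is the group on C4, an atom that takes up a new bond. In this member, C4 is joined to a ring carbon of the cyclobutyl group, and that ring carbon is bonded to two other ring carbons. In the first member, C4 is joined to the methylene carbon of the methoxymethyl group. The cyanomethyl group on N9 and the two methyl groups on C8 are common to both.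

The forecaster reasoned that the cyclobutyl group would push its ring hydrogens toward N9 and the cyanomethyl group. It pictured the methoxymethyl group as thinner at the point of contact. The oxygen of that group could also turn away from the forming bond. The forecaster assumed the alkene to be the electron-rich partner. It thought the oxygen would withdraw electrons weakly and would raise that barrier a little. The forecaster judged that penalty to be outweighed, since the long forming bonds should pass on inductive effects only weakly. The forecaster expected the methoxymethyl member to have the lower barrier by a margin that it estimated.

The setting, unless another is named: electronic energy, ωB97M-V/def2-TZVP//B3LYP-D3(BJ)/def2-SVP, the gas phase, with a barrier measured from the separated molecules. On the ordering of the two members, the blind forecast that the methoxymethyl member would have the lower barrier holds: the barrier in electronic energy above the separated molecules at ωB97M-V/def2-TZVP//B3LYP-D3(BJ)/def2-SVP in the gas phase for the methoxymethyl member, 14.7 kcal/mol, is lower than that for the cyclobutyl member, 17.2 kcal/mol. The blind forecast of 1.2 kcal/mol for the gap by which the methoxymethyl member would lie below the other, both barriers taken in electronic energy above the separated molecules at ωB97M-V/def2-TZVP//B3LYP-D3(BJ)/def2-SVP in the gas phase, came out 1.3 kcal/mol too small, which counts as a hit. Read from one member to the other, the barrier in electronic energy above the separated molecules at ωB97M-V/def2-TZVP//B3LYP-D3(BJ)/def2-SVP in the gas phase of the cyclobutyl member lies 2.5 kcal/mol above that of the methoxymethyl member.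

The transition states come next, and bond orders are Wiberg bond orders in the IAO basis and charges are IAO charges, at B3LYP-D3(BJ)/def2-SVP. The bond to ask about at the changed carbon is N9-C4, and then N3-C8 at the carbon with the two methyl groups. Across these two bonds and the four atoms that they join, the two members are about the same in the share of its change in bond order that N9-C4 has made, the share of its change in bond order that N3-C8 has made, the charge on N9, the charge on N3, the charge on C4 and the charge on C8, all at the transition state. As for the position of the saddle point on the path, the transition state is early in both members.

The step ends at the five-membered ring, and here the reaction energy in electronic energy between the separate, relaxed molecules of the two sides at ωB97M-V/def2-TZVP//B3LYP-D3(BJ)/def2-SVP in the gas phase for the methoxymethyl member, -38.0 kcal/mol, is lower than that for the cyclobutyl member, -36.4 kcal/mol. A second pair of barriers stands beside the first: the barrier in electronic energy above the separated molecules at B3LYP-D3(BJ)/def2-SVP in the gas phase for the cyclobutyl member, 10.6 kcal/mol, is higher than that for the methoxymethyl member, 7.4 kcal/mol.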